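The question is how high the barrier of this step stands, how long the changing bonds are at the transition state, and what kind of transition state the step passes through. The forecaster could see the structures, the bonds that change, the level and the medium, and it saw no number of the calculation. The step is `[BH3-:1][NH3+:4].Fc1c(F)c(F)c([C:8](C(F)F)=[O:2])c(F)c1F>>[BH2:1][NH2:4].Fc1c(F)c(F)c([C@H:8](C(F)F)[OH:2])c(F)c1F`. The step drawn here, read from left to right, is a transfer of two hydrogens from an amine borane to a carbonyl group. Partner A is `[BH3-:1][NH3+:4]`, which bears B1, N4, H1 and H4, and partner B is `[O:2]=[C:8](c1c(F)c(F)c(F)c(F)c1F)C(F)F`, which bears O2 and C8.

The drawing can be read directly. In partner A, B1 and N4 are bonded to each other, B1 carries H1 and N4 carries H4. In partner B, C8 is double-bonded to O2 and carries a pentafluorophenyl ring and a difluoromethyl group. Across the arrow, H1 moves from B1 to C8 and H4 moves from N4 to O2. H1-C8 and H4-O2 form, B1-H1 and H4-N4 break, and C8-O2 drops to a single bond.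

From these structures the forecaster reasoned that the ring and the difluoromethyl group made C8 strongly positive and receptive to hydride. It reasoned that the same two groups left O2 a weak base reluctant to take up a proton. The forecaster concluded that the hydride transfer should run ahead of the proton transfer. It expected B1-H1 to be substantially stretched at the transition state and H4-N4 to be only modestly elongated. The forecaster argued that so strongly polarised a carbonyl group should make it cheap to build charge at O2. It expected the two fluorinated groups to stabilise that charge as it developed. The barrier should therefore sit well below that of an ordinary ketone. The forecaster judged the reaction strongly exothermic, and it expected an early transition state from that.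

The first thing to settle is the energy of the step. Energies are given in electronic energy at ωB97M-V/def2-TZVP//B3LYP-D3(BJ)/def2-SVP in the gas phase, unless something else is named, and a barrier is counted from the complex of the two partners. Between its two ends the path spans a reaction energy of -26.4 kcal/mol in electronic energy between the minima at the two ends of the path at ωB97M-V/def2-TZVP//B3LYP-D3(BJ)/def2-SVP in the gas phase. How high is the climb on the way? With the saddle point and the minima on both sides kept as optimised at B3LYP-D3(BJ)/def2-SVP, the barrier in electronic energy above the complex of the two partners in the gas phase comes to 7.1 kcal/mol at B3LYP-D3(BJ)/def2-SVP, 8.7 kcal/mol at B3LYP-D3(BJ)/def2-TZVP, 8.6 kcal/mol at M06-2X/6-31G(d), 9.0 kcal/mol at ωB97X-D/6-311+G(d,p) and 10.2 kcal/mol at ωB97M-V/def2-TZVP. The blind forecast of 21.0 kcal/mol for the barrier in electronic energy above the complex of the two partners at ωB97M-V/def2-TZVP//B3LYP-D3(BJ)/def2-SVP in the gas phase was 10.8 kcal/mol too high.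

The geometry comes next, beginning with the two bonds that break. H4 starts from an H4-N4 distance of 1.03 Å at the reactant end of the path and reaches an H4-N4 distance of 1.09 Å at the transition state. The forecast of 1.12 Å for H4-N4 was 0.03 Å too long, which counts as a hit. On boron, H1 starts from a B1-H1 distance of 1.23 Å at the reactant end of the path and reaches a B1-H1 distance of 1.34 Å at the transition state. The forecast of 1.35 Å for B1-H1 was 0.01 Å too long, which counts as a hit.

Now the two bonds that form. The optimised structure has an H4-O2 distance of 1.51 Å, and the path closes on an H4-O2 distance of 0.97 Å at the product end of the path. At carbon the saddle point likewise has an H1-C8 distance of 1.46 Å at the transition state, and the path closes on an H1-C8 distance of 1.10 Å at the product end of the path.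

Lengths alone leave open how far each bond has come, and a second measure is needed. Here, by bond order is meant the Wiberg bond order in the IAO basis, by charge the IAO charge, at B3LYP-D3(BJ)/def2-SVP. For the bonds that break, the bond order of H4-N4 at the transition state, 0.70, is larger than that of B1-H1, 0.56. For the bonds that form, the bond order of H4-O2 at the transition state, 0.19, is smaller than that of H1-C8, 0.35. Between the heavy atoms the calculation shows a C8-O2 bond order of 1.46 at the transition state and a B1-N4 bond order of 0.87.

What passes between the two molecules? The frontier orbitals place the HOMO of partner A at -7.4 eV at B3LYP-D3(BJ)/def2-SVP opposite the LUMO of partner B at -2.8 eV at B3LYP-D3(BJ)/def2-SVP. Of the two possible pairings, the gap from the HOMO of partner A to the LUMO of partner B at B3LYP-D3(BJ)/def2-SVP, 4.6 eV, is smaller than the gap from the HOMO of partner B to the LUMO of partner A at B3LYP-D3(BJ)/def2-SVP, 7.8 eV. In the computed structure, partner A has given up 0.29 e of charge at the transition state.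

Each bond can also be measured against its own total change over the step. For the hydrogen H1, B1-H1 stands at 43% of its change in bond order at the transition state, and H1-C8 stands at 38% of its change in bond order. For the hydrogen H4, H4-N4 stands at 19% of its change in bond order, and H4-O2 stands at 19% of its change in bond order. H4-N4 and H4-O2 are about equally far along at the transition state. Across the two hydrogens, B1-H1 is further along than H4-N4 at the transition state, and H1-C8 is further along than H4-O2 at the transition state. On average the four forming and breaking bonds stand at 30% of their change in bond order at the transition state. The blind forecast that the transition state would be early holds: this is an early transition state.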